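Question: for the step `CC(C)(C)/[CH:1]=[C:6](/[O:5][CH2:3][CH:9]=[CH2:2])c1c(n([nH]c1C)-c1ccccc1)=O>>c1c(-n2c(c([C:6](=[O:5])[C@H:1](C(C)(C)C)[CH2:2][CH:9]=[CH2:3])c(C)[nH]2)=O)cccc1`, how high is the barrier, and how long are C2-C1 and C3-O5 at the saddle?

The forecaster thought that turning an enol ether into a carbonyl group would release energy, and it expected a transition state dominated by cleavage of the carbon-oxygen bond. The drawing shows the Claisen rearrangement of an allyl enol ether.

In the reactant, O5 joins C6 to C3 of the allyl group, C6 is double-bonded to C1, C1 bears a tert-butyl group, and C6 bears a five-membered ring with two adjacent nitrogens. Between the two drawn structures, C2-C1 forms and C3-O5 breaks. C6-C1 drops to a single bond, C2-C9 falls to a single bond, O5-C6 rises to a double bond, and C9-C3 becomes double.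

The forecaster argued that the ring on C6 should stabilise a loose, dissociative transition state. It reasoned that charge would separate there into an allyl-like fragment and an enolate-like fragment. The forecaster mistakenly thought that the carbonyl side of the ring should accept enolate density, but that charge lies on O5 and C1 and cannot spread by conjugation into a ring on the middle carbon, C6. The forecaster also held that the ring should gain conjugation with the developing ketone. On that reasoning, these effects should lower the barrier. The tert-butyl group on C1 should hinder the approach of C2 and work the other way. The forecaster assumed that distortion in the reactant would be partly released as the ring twists. The forecaster concluded that the help from the ring would outweigh the hindrance at C1 by a small margin. The forecaster reasoned that the groups on C1 and C6 would both favour a looser structure, with C3-O5 stretched and C2-C1 remaining long.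

Gas-phase electronic energy is meant, measured from the starting minimum. Both geometries and energies were computed with OrbMol v2, a neural network potential.

The step comes with a reaction energy that comes to -22.2 kcal/mol from the first minimum to the last. It faces a 28.7 kcal/mol barrier, and the blind guess of 26.5 kcal/mol for the barrier lies 2.2 kcal/mol under the calculated value. A single starting conformer stands behind the barrier.

The Wiberg bond orders were taken from GFN2-xTB. In the enol ether part, the computation yields a C6-C1 bond order of 1.43 at the saddle beside an O5-C6 bond order of 1.37. In the allyl part, the saddle point shows a C9-C3 bond order of 1.40 beside a C2-C9 bond order of 1.52.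

The forming bond has a C2-C1 bond order of 0.36. Its length comes to C2-C1 at 1.54 Å at the path's product end and C2-C1 at 2.20 Å in the transition structure. The guess of 2.35 Å for C2-C1 is 0.15 Å longer than the calculated value.

The breaking bond has a C3-O5 bond order of 0.43. That bond measures C3-O5 at 1.44 Å at the path's reactant end and C3-O5 at 1.90 Å at the saddle point. The forecast of 2.00 Å for C3-O5 is 0.10 Å longer than the calculated value. The potential approximates ωB97M-V/def2-TZVPD. A correction fitted to DFT on like steps lowered the energy of the saddle point by three tenths of a kcal/mol.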